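What does a cyano group in place of a propyl group on the acyl carbon do to the barrier of an acyl shift from oxygen to nitrogen? The cyano member, drawn with its reacting atoms, is `CC/[N:6]=[C:5](\C)[O:2][C:9](=O)C#N>>CC[N:6]([C:5](C)=[O:2])[C:9](=O)C#N`. The propyl member starts from `CCC[C:9](=O)[O:2]/[C:5](C)=[N:6]/CC` and goes to `CCC[C:9](=O)[N:6](CC)[C:5](C)=[O:2]`. In both, the acyl carbon C9 hangs on O2, O2 sits on C5, and C5 carries a methyl group and a double bond to N6, which bears an ethyl group. C9 has to move across from O2 to N6: N6-C9 forms and O2-C9 breaks. In the same step, C5-N6 drops to a single bond and C5-O2 rises to a double bond, which leaves an imide with both carbonyl groups on N6.

The one thing that differs is the group on C9, and C9 is the very atom that gains one bond and loses another. No atom stands between the swap and the bonds that change. Three questions come up for anyone who plans to make these compounds. Does the barrier move at all? Which of the two bonds on C9 shows the swap in its length at the transition state? Does the end of the step shift too?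

Unless something else is named, an energy here is an electronic energy at ωB97M-V/def2-TZVP on geometries from B3LYP-D3(BJ)/def2-SVP in the gas phase and a barrier is counted from the reactant at its lowest located minimum. In the calculation, from the cyano member to the propyl member the barrier in electronic energy above the reactant at its lowest located minimum at ωB97M-V/def2-TZVP//B3LYP-D3(BJ)/def2-SVP in the gas phase goes up by 3.7 kcal/mol, from 15.9 kcal/mol to 19.6 kcal/mol. For comparison, the barrier in electronic energy above the reactant at its lowest located minimum at B3LYP-D3(BJ)/def2-SVP in the gas phase for the cyano member, 16.0 kcal/mol, is lower than that for the propyl member, 18.1 kcal/mol.

Now to the transition state of each member, starting from the bond that breaks, O2-C9. In the optimised structures, O2-C9 at the transition state of the cyano member, 1.62 Å, is shorter than that bond at the transition state of the propyl member, 1.75 Å. Lengths are one thing to look at; bond orders are another. By bond order is meant the Wiberg bond order in the IAO basis, at B3LYP-D3(BJ)/def2-SVP. How far has the same bond come on that scale? The share of its change in bond order that O2-C9 has made at the transition state of the propyl member, 49%, is larger than that at the transition state of the cyano member, 43%.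

Then the new bond on C9, N6-C9, the one that forms. On the nitrogen side, N6-C9 at the transition state of the propyl member, 1.89 Å, is longer than that bond at the transition state of the cyano member, 1.81 Å. And its progress? The share of its change in bond order that N6-C9 has made at the transition state of the cyano member, 42%, and that at the transition state of the propyl member, 40%, are about the same. Seen along the whole path, the transition state is central in both members.

Where does the step end, once C9 sits on N6 and the imide stands finished? The reaction energy in electronic energy between the reactant and the product, each at its lowest located minimum at ωB97M-V/def2-TZVP//B3LYP-D3(BJ)/def2-SVP in the gas phase for the propyl member, -16.0 kcal/mol, is higher than that for the cyano member, -20.9 kcal/mol.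

Does the O2-C9 distance at the transition state go along with the barrier here?

In this pair the lower barrier in electronic energy above the reactant at its lowest located minimum at ωB97M-V/def2-TZVP//B3LYP-D3(BJ)/def2-SVP in the gas phase goes with the shorter O2-C9 distance at the transition state.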